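The open-chain reactant `C[C:3](C)=[N:1][C:4](N)=[C:8]=O` is a short chain whose two ends carry quite different groups. C3 bears two methyl groups and is doubly bonded to N1. N1 is singly bonded to C4, which carries an amino group. C4 in turn is doubly bonded to C8, the carbon that also holds the terminal oxygen. In the product `C[C:3]1(C)[N:1]=[C:4](N)[C:8]1=O` these four atoms, C3, N1, C4 and C8, make up a ring of four, with the oxygen left outside the ring on C8. Reading the two drawings side by side, C3-C8 forms as the one new bond. C4-C8 drops to a single bond, C4-N1 rises to a double bond, and C3-N1 drops to a single bond. The labelled reaction is `C[C:3](C)=[N:1][C:4](N)=[C:8]=O>>C[C:3]1(C)[C:8](=O)[C:4](N)=[N:1]1`.

From the structures alone, the forecaster reasoned that the closure is a four-electron ring closure with a cumulated carbon at one terminus. It reasoned that the second pi system on that carbon would spare the chain the twisting of an ordinary diene closure, so the barrier should stay passable. Against this, the forecaster thought that the amino group on C4 stabilises the open chain (a mistake, as an amino group tends to destabilise a ketene and here gains amidine conjugation on closure) and that the small ring would be costly to build. The forecaster concluded that the closure would cost energy overall and that the transition state should therefore come late. The forecaster argued that only one bond forms and that the shifts of the other three would accompany it smoothly, so the path should run in a single stage.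

Two conventions are needed for following the path. On the energies, unless something else is named, an energy here is an electronic energy at B3LYP-D3(BJ)/def2-SVP in the gas phase, and a barrier is counted from the minimum at the reactant end of the path. On the bonding, the bond orders are of Wiberg's kind, in the IAO basis and the charges are IAO charges.

The quantity to watch throughout is the separation of the two chain ends, C3 and C8. Where the energy profile has its top, the calculation gives this state of the molecule: 26% into the stretch of the path in which the bonds change, the electronic energy at B3LYP-D3(BJ)/def2-SVP in the gas phase stands at 22.0 kcal/mol above the minimum at the reactant end of the path; C3-C8 is 2.41 Å long (bond order 0.29). As for the saddle point itself, the transition state lies at 27% of the stretch of the path in which the bonds change. On the position: the blind forecast that the transition state would be late does not hold: judged by how far the bond changes have come, the transition state is early.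

Beyond the top, the thing to look at is again the new bond and the energy that goes with it. Further toward the ring, 49% into the stretch of the path in which the bonds change, the electronic energy at B3LYP-D3(BJ)/def2-SVP in the gas phase stands at 17.3 kcal/mol above the minimum at the reactant end of the path; C3-C8 is 2.13 Å long (bond order 0.55). The calculation also locates the midpoint of this bond's change: C3-C8 reaches half of its change at 43% of the stretch of the path in which the bonds change. On the shape of the path: the blind forecast that the path would run in one stage holds: along the path the bonds change in one stage.

There remains the height of the climb. The calculation gives a 22.0 kcal/mol barrier in electronic energy above the minimum at the reactant end of the path at B3LYP-D3(BJ)/def2-SVP in the gas phase. On the same geometries, the second functional gives a 24.3 kcal/mol barrier in electronic energy above the minimum at the reactant end of the path at ωB97M-V/def2-TZVP//B3LYP-D3(BJ)/def2-SVP in the gas phase. On the height: the blind forecast of 27.0 kcal/mol for the barrier in electronic energy above the minimum at the reactant end of the path at B3LYP-D3(BJ)/def2-SVP in the gas phase came out 5.0 kcal/mol too high.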